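`C[C@H:6](C1CCC1)[OH:3].C1C[C:9](=[O:7])C1>>C[C:6](C1CCC1)=[O:3].C1C[CH:9]([OH:7])C1`

`C[C@H:6](c1ccoc1)[OH:3].C1C[C:9](=[O:7])C1>>C[C:6](c1ccoc1)=[O:3].C1C[CH:9]([OH:7])C1`

As drawn, from left to right, either reaction is an uncatalysed transfer of two hydrogens from an alcohol to a carbonyl group.

Same in both members: the carbonyl partner is cyclobutanone, a four-membered carbon ring holding one ketone group. Its carbonyl carbon is C9, double-bonded to O7. The other partner in each case is a secondary alcohol. Its carbinol carbon C6 carries a methyl group, H6, the hydroxyl oxygen O3 with its hydrogen H3, and the one group that differs. The bond changes are identical for the cyclobutyl member and the 3-furyl member. H6-C6 breaks and H6-C9 forms. O3-H3 breaks and H3-O7 forms. C6-O3 rises to a double bond, and C9-O7 drops to a single bond. The varied group sits directly on C6, an atom that loses its bond to H6. In the cyclobutyl member it is a saturated four-membered carbon ring, attached through one ring carbon. In the 3-furyl member it is a five-membered ring of four carbons and one oxygen with two double bonds, attached through a carbon with no direct bond to the ring oxygen. Products: cyclobutanol in both, plus a methyl ketone that keeps the varied group on its carbonyl carbon C6.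

Both media are asked on one set of geometries, optimised in the gas phase; the kind of energy and the level stay the same throughout: electronic energy, at B3LYP-D3(BJ)/def2-SVP; either member's barrier starts from the separated molecules; gaps of 1.0 kcal/mol or less are left uncalled.

The cyclobutyl member comes to a barrier of 19.0 kcal/mol in the gas phase, the 3-furyl member to one of 17.7 kcal/mol; the 3-furyl member's is the lower by 1.3 kcal/mol.

The cyclobutyl member's barrier stands at 20.3 kcal/mol and the 3-furyl member's at 19.0 kcal/mol in a conductor-like polarizable continuum model of toluene: the two lie 1.3 kcal/mol apart, and the 3-furyl member has the lower barrier.

The cyclobutyl member's barrier moves by +1.3 kcal/mol from the gas phase to the conductor-like model of toluene, the 3-furyl member's by +1.3 kcal/mol; the gap, the 3-furyl member's barrier less the cyclobutyl member's, stays at -1.3 kcal/mol: no move, to the tenth.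

Over 250 counted pairs, made of 226 reactions of this class, the same change of medium moves a barrier by 1.4 kcal/mol in the median and a pair's gap by 0.2 kcal/mol, sizes without sign; eight of ten gaps move by 0.5 kcal/mol or less; among the 136 pairs with a called gap in the gas phase the order is the same in the conductor-like model of toluene for 121, the other way round for none and too close to call for 15; the count holds this pair too.

As for a further pair of this class, carry the gap over from the gas phase to the conductor-like model of toluene unchanged and allow 0.5 kcal/mol, which covers eight cases of ten; a barrier by itself moves by 1.4 kcal/mol in the median, at least twice as far as a gap (0.2 kcal/mol); the 0.5 kcal/mol comes from the spread of the gaps' moves and holds nothing of the error of the continuum model.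

Worked on this pair: a move of 0.0 kcal/mol, within the 0.5 kcal/mol that eight of ten keep; the 3-furyl member has the lower barrier in the gas phase and in the conductor-like model of toluene alike: the order holds.

How often such an estimate holds was counted on some computed cases of the class; for further cases it may hold less often.

Outside that comparison, on the same geometries, the more reliable ωB97M-V/def2-TZVP gives gas-phase barriers of 27.6 kcal/mol for the cyclobutyl member and 26.9 kcal/mol for the 3-furyl member.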